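What happens to the oxygen transfer from a peracid to an alkene when a chlorine on the double bond is replaced by a trifluoromethoxy group?

Begin with the drawing. The trifluoromethoxy member is drawn as `C/[CH:10]=[CH:6]\OC(F)(F)F.N#Cc1cccc([C:7](=[O:8])[O:4][OH:3])c1>>C[C@@H:10]1[C@H:6](OC(F)(F)F)[O:3]1.N#Cc1cccc([C:7]([OH:8])=[O:4])c1`. The chloro member has `C/[CH:10]=[CH:6]\Cl` as its alkene and the same peracid, `N#Cc1cccc([C:7](=[O:8])[O:4][OH:3])c1`. Each double bond joins C10, which bears a methyl group, to C6, which bears the varied group. On the peracid, O3 carries H3 and is bonded to O4, and O4 is bonded to C7, which also carries the carbonyl oxygen O8. In both members C10-O3 and C6-O3 form, O3-O4 and O3-H3 break, and H3-O8 forms. So the varied group sits directly on an atom that gains a bond.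

From the structures the forecaster reasoned that the peracid would act as an electrophile and that the barrier would depend on how nucleophilic the alkene was. Chlorine was expected to withdraw strongly by induction and to donate only weakly into the pi system. The trifluoromethoxy group was expected to withdraw as well, but its oxygen should still donate more pi density than chlorine, because its lone pairs should overlap better with the carbon p orbital. The forecaster concluded that the trifluoromethoxy alkene would be somewhat more nucleophilic. It expected that member to have the lower barrier and judged how wide the gap would be.

The level is ωB97M-V/def2-TZVP//B3LYP-D3(BJ)/def2-SVP in the gas phase, the energies are given in electronic energy and a barrier is counted from the separated molecules, unless something else is named. The blind forecast that the trifluoromethoxy member would have the lower barrier holds: the barrier in electronic energy above the separated molecules at ωB97M-V/def2-TZVP//B3LYP-D3(BJ)/def2-SVP in the gas phase for the chloro member, 23.6 kcal/mol, is higher than that for the trifluoromethoxy member, 21.9 kcal/mol. The barrier in electronic energy above the separated molecules at ωB97M-V/def2-TZVP//B3LYP-D3(BJ)/def2-SVP in the gas phase of the trifluoromethoxy member lies 1.7 kcal/mol below that of the chloro member. As for the size of that difference, the blind forecast of 2.0 kcal/mol for the gap by which the trifluoromethoxy member would lie below the other, both barriers taken in electronic energy above the separated molecules at ωB97M-V/def2-TZVP//B3LYP-D3(BJ)/def2-SVP in the gas phase, came out 0.3 kcal/mol too large, which counts as a hit.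

Now each transition state, bond by bond. By bond order is meant the Wiberg bond order in the IAO basis, by charge the IAO charge, at B3LYP-D3(BJ)/def2-SVP. The transition state is early in both members.

Start at C6, the atom that bears the varied group. C10-O3 and C6-O3 are about equally far along at the transition state of the trifluoromethoxy member, and C6-O3 is further along than O3-H3 at the transition state of the trifluoromethoxy member. At the transition state of the chloro member, O3-O4 is further along than C6-O3, and at the transition state of the chloro member, C6-O3 is further along than O3-H3.

Next comes C10, the carbon with the methyl group. At the transition state of the trifluoromethoxy member, C10-O3 is further along than H3-O8, and at the transition state of the chloro member, H3-O8 is less advanced than C10-O3.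

The peroxide bond and the proton remain. At the transition state of the trifluoromethoxy member, O3-O4 is further along than O3-H3, and H3-O8 and O3-H3 are about equally far along at the transition state of the trifluoromethoxy member. O3-O4 is further along than O3-H3 at the transition state of the chloro member.

The charges on the two carbons of the double bond come next. The charge on C6 at the transition state of the chloro member, -0.10 e, is more negative than that at the transition state of the trifluoromethoxy member, 0.13 e, while the charge on C10 at the transition state of the trifluoromethoxy member, -0.05 e, is more negative than that at the transition state of the chloro member, -0.02 e. Over the oxygen atoms, H3 and the bonds as a whole, the two members are about the same in the mean share of their change in bond order that the several forming and breaking bonds have made, the charge on O3, the charge on H3, the charge on O4, the charge on O8 and the synchronicity, all at the transition state.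

The step ends at the ring `C[C@H]1O[C@H]1OC(F)(F)F` and the acid `N#Cc1cccc(C(=O)O)c1` for the trifluoromethoxy member, and at the ring `C[C@@H]1O[C@@H]1Cl` and the same acid for the chloro member. The reaction energy in electronic energy between the separate, relaxed molecules of the two sides at ωB97M-V/def2-TZVP//B3LYP-D3(BJ)/def2-SVP in the gas phase for the trifluoromethoxy member, -54.8 kcal/mol, is lower than that for the chloro member, -52.4 kcal/mol. Finally, the barrier in electronic energy above the separated molecules at B3LYP-D3(BJ)/def2-SVP in the gas phase for the trifluoromethoxy member, 10.2 kcal/mol, is lower than that for the chloro member, 11.8 kcal/mol.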